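`Br[C:3]([CH:9]=[CH2:8])=[CH2:5].Fc1ccccc1C[CH:2]=[O:6]`

I start with what is drawn. One partner has four carbons in a row: C5, C3, C9, C8. C5 and C8 are methylene ends. C3 carries a bromine, and C9 carries a hydrogen. The other partner has a carbonyl group, C2 double-bonded to O6. C2 carries a hydrogen and a methylene, and that methylene leads to a benzene ring with a fluorine on the neighbouring ring carbon.

Now I write the step down: `Br[C:3]([CH:9]=[CH2:8])=[CH2:5].Fc1ccccc1C[CH:2]=[O:6]>>Fc1ccccc1C[C@H:2]1[CH2:8][CH:9]=[C:3](Br)[CH2:5][O:6]1`.

The step drawn here, read from left to right, is a hetero-Diels-Alder reaction of a diene with a heterodienophile.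

I track the atoms. C8 ends up on C2, and C5 ends up on O6. So two bonds form, C8-C2 and C5-O6, and a ring of six atoms closes in the product. C9-C3 rises to a double bond. C8-C9 drops to a single bond. C3-C5 drops to a single bond. C2-O6 drops to a single bond. The bromine stays on C3.

The saddle point and the minima on both sides were optimised at B3LYP-D3(BJ)/def2-SVP in gas phase. I keep those structures and treat every other level as a single point on them. Two questions are open. How high is the barrier at each level? How far does each number stand from the one at the level of the optimisation?

I fix the convention now. Energies are given in electronic energy at B3LYP-D3(BJ)/def2-SVP in the gas phase and a barrier is counted from the separated molecules, unless something else is named.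

My reference point is a barrier of 21.1 kcal/mol in electronic energy above the separated molecules at B3LYP-D3(BJ)/def2-SVP in the gas phase. I go through the other levels one at a time. The calculation next has a barrier of 27.5 kcal/mol in electronic energy above the separated molecules at B3LYP/6-31G(d)//B3LYP-D3(BJ)/def2-SVP in the gas phase. I change the basis set and arrive at a barrier of 29.3 kcal/mol in electronic energy above the separated molecules at B3LYP/def2-SVP//B3LYP-D3(BJ)/def2-SVP in the gas phase. The next single point carries a barrier of 19.4 kcal/mol in electronic energy above the separated molecules at PBE0-D3(BJ)/def2-SVP//B3LYP-D3(BJ)/def2-SVP in the gas phase. The list closes with a barrier of 27.6 kcal/mol in electronic energy above the separated molecules at ωB97X-D/def2-TZVP//B3LYP-D3(BJ)/def2-SVP in the gas phase.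

Now I turn to the two ends of the step. How much energy separates product from reactants at each level? My reference here is a -29.9 kcal/mol reaction energy in electronic energy between the separate, relaxed molecules of the two sides at B3LYP-D3(BJ)/def2-SVP in the gas phase. The next entry is a -23.5 kcal/mol reaction energy in electronic energy between the separate, relaxed molecules of the two sides at B3LYP/6-31G(d)//B3LYP-D3(BJ)/def2-SVP in the gas phase. I note a -23.1 kcal/mol reaction energy in electronic energy between the separate, relaxed molecules of the two sides at B3LYP/def2-SVP//B3LYP-D3(BJ)/def2-SVP in the gas phase. Then comes a -38.4 kcal/mol reaction energy in electronic energy between the separate, relaxed molecules of the two sides at PBE0-D3(BJ)/def2-SVP//B3LYP-D3(BJ)/def2-SVP in the gas phase. I close this list with a -29.1 kcal/mol reaction energy in electronic energy between the separate, relaxed molecules of the two sides at ωB97X-D/def2-TZVP//B3LYP-D3(BJ)/def2-SVP in the gas phase.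

That leaves the shifts in the barrier, and I begin with one term taken alone. At B3LYP-D3(BJ)/def2-SVP, in electronic energy, the D3(BJ) dispersion term lowers the barrier, counted from the separated molecules, by 8.2 kcal/mol.

I take the levels in the same order as before. In electronic energy in the gas phase, the change from B3LYP-D3(BJ)/def2-SVP to B3LYP/6-31G(d)//B3LYP-D3(BJ)/def2-SVP raises the barrier, counted from the separated molecules, by 6.4 kcal/mol. On to the next one. In electronic energy in the gas phase, the change from B3LYP-D3(BJ)/def2-SVP to PBE0-D3(BJ)/def2-SVP//B3LYP-D3(BJ)/def2-SVP lowers the barrier, counted from the separated molecules, by 1.7 kcal/mol. One level remains. In electronic energy in the gas phase, the change from B3LYP-D3(BJ)/def2-SVP to ωB97X-D/def2-TZVP//B3LYP-D3(BJ)/def2-SVP raises the barrier, counted from the separated molecules, by 6.5 kcal/mol.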